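`C[C@H]1C[N:9]([Si:2](C)(C)C)[C:8]1=[O:7]`

The question is how high the barrier is when a trimethylsilyl group moves from nitrogen to oxygen in four lactams that differ at one ring carbon, and which quantity of the transition state goes along with that barrier.

In every member the nitrogen N9 carries the trimethylsilyl group through Si2, and its ring neighbour C8 carries the carbonyl oxygen O7. The lactam ring has four atoms in every reactant. Besides N9 and C8 it holds a methylene carbon bonded to N9 and a ring carbon bonded to C8. That ring carbon bears the one group that varies: methyl in `C[C@H]1C[N:9]([Si:2](C)(C)C)[C:8]1=[O:7]`, methoxycarbonyl in `COC(=O)[C@H]1C[N:9]([Si:2](C)(C)C)[C:8]1=[O:7]`, formyl in `C[Si:2](C)(C)[N:9]1C[C@H](C=O)[C:8]1=[O:7]` and hydrogen in `C[Si:2](C)(C)[N:9]1CC[C:8]1=[O:7]`. The varied position is thus a neighbour of C8 and lies outside the set Si2, O7, C8, N9. As drawn, the members fall into two pairs. The methoxycarbonyl and formyl members each attach a carbonyl carbon to that ring carbon. The methyl and hydrogen members have no carbonyl group there.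

Drawn for the methyl member, the step is `C[C@H]1C[N:9]([Si:2](C)(C)C)[C:8]1=[O:7]>>C[C@H]1C[N:9]=[C:8]1[O:7][Si:2](C)(C)C`. Si2-O7 forms and Si2-N9 breaks. C8-O7 drops to a single bond and N9-C8 rises to a double bond. All four members share these changes.

The forecaster reasoned that the barrier would depend on how willingly O7 donates into silicon. A methyl group should make O7 a little richer and ease the shift relative to hydrogen. Formyl and methoxycarbonyl groups should draw density from the carbonyl and make the closure onto silicon harder. The forecaster judged that the formyl group would be the stronger withdrawing group of the two since the methoxy oxygen would feed density back into its own carbonyl. The forecaster expected that the barriers would rise from the methyl member through the hydrogen member and the methoxycarbonyl member to the formyl member.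

Now the energies. What follows is electronic energy at ωB97M-V/def2-TZVP on geometries from B3LYP-D3(BJ)/def2-SVP in the gas phase wherever nothing else is named, with each barrier counted from the reactant at its lowest located minimum. The blind forecast that the barriers would rise in the order the methyl member, the hydrogen member, the methoxycarbonyl member and the formyl member holds as far as the calculation tells them apart: in rising order of the barrier in electronic energy above the reactant at its lowest located minimum at ωB97M-V/def2-TZVP//B3LYP-D3(BJ)/def2-SVP in the gas phase: the methyl member, 34.8 kcal/mol, and the hydrogen member, 34.9 kcal/mol, about the same; the methoxycarbonyl member, 36.5 kcal/mol, and the formyl member, 36.8 kcal/mol, about the same. These barriers lie within a range of 2.0 kcal/mol between the lowest and the highest value of the barrier in electronic energy above the reactant at its lowest located minimum at ωB97M-V/def2-TZVP//B3LYP-D3(BJ)/def2-SVP in the gas phase in the series. Beside it stands a range of 2.0 kcal/mol between the lowest and the highest value of the barrier in electronic energy above the reactant at its lowest located minimum at B3LYP-D3(BJ)/def2-SVP in the gas phase in the series.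

Next comes the energy of the whole step. From reactant to product, the calculation gives a reaction energy of 8.3 kcal/mol in electronic energy between the separate, relaxed molecules of the two sides at ωB97M-V/def2-TZVP//B3LYP-D3(BJ)/def2-SVP in the gas phase for the methyl member. Alongside stands a reaction energy of 9.0 kcal/mol in electronic energy between the separate, relaxed molecules of the two sides at ωB97M-V/def2-TZVP//B3LYP-D3(BJ)/def2-SVP in the gas phase for the methoxycarbonyl member. Then comes a reaction energy of 9.4 kcal/mol in electronic energy between the separate, relaxed molecules of the two sides at ωB97M-V/def2-TZVP//B3LYP-D3(BJ)/def2-SVP in the gas phase for the formyl member. The fourth value is a reaction energy of 8.2 kcal/mol in electronic energy between the separate, relaxed molecules of the two sides at ωB97M-V/def2-TZVP//B3LYP-D3(BJ)/def2-SVP in the gas phase for the hydrogen member.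

How far have the bonds changed at the saddle point? Bond orders are Wiberg bond orders in the IAO basis, at B3LYP-D3(BJ)/def2-SVP. The transition state is central in all four members. In the methyl member, Si2-O7 stands at 53% of its change in bond order at the transition state of the methyl member, and Si2-N9 stands at 48% of its change in bond order. Turning to the methoxycarbonyl member, Si2-O7 stands at 50% of its change in bond order at the transition state of the methoxycarbonyl member, and Si2-N9 stands at 48% of its change in bond order. Si2-O7 and Si2-N9 are about equally far along at the transition state of the methoxycarbonyl member. In the formyl member, Si2-O7 stands at 52% of its change in bond order at the transition state of the formyl member, and Si2-N9 stands at 50% of its change in bond order. At the transition state of the formyl member, Si2-O7 and Si2-N9 are about equally far along. In the hydrogen member, Si2-O7 stands at 54% of its change in bond order at the transition state of the hydrogen member, and Si2-N9 stands at 49% of its change in bond order. Si2-O7 and Si2-N9 are about equally far along at the transition state of the hydrogen member.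

Distances come next. The optimised structures have Si2-O7 at 2.07 Å and Si2-N9 at 2.15 Å at the transition state of the methyl member and Si2-O7 at 2.06 Å and Si2-N9 at 2.16 Å at the transition state of the hydrogen member. In the pair with a carbonyl carbon on the ring carbon, the structures have Si2-O7 at 2.12 Å and Si2-N9 at 2.14 Å at the transition state of the methoxycarbonyl member and Si2-O7 at 2.10 Å and Si2-N9 at 2.17 Å at the transition state of the formyl member. Does the Si2-O7 distance go along with the barrier here? Among the four members, in every pair that differs in both, the lower barrier in electronic energy above the reactant at its lowest located minimum at ωB97M-V/def2-TZVP//B3LYP-D3(BJ)/def2-SVP in the gas phase goes with the shorter Si2-O7 distance at the transition state; in one further pair the barrier differs though that distance does not.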